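Student: If I know the median barrier of a class of reactions, how far can I trust it for one member that I have in front of me?

How far can a class's median stand in for one of its members? The way to find out is to take one case, look at what it does, and then hold the class's figure beside it.

Begin with the drawings. The reactant is `C=[C:9](/[C:8](C)=[N:2]/N)[NH:7]C`. C9 carries a terminal methylene end, the methylamino nitrogen N7, and C8. C8 bears a methyl group and is doubly bonded to N2, and N2 holds an amino group. The product is `C=[C:9]=[C:8](C)[N:2](N)[NH:7]C`. Here N7 has left C9 and sits on N2. Two events can be read off directly: N7-N2 forms, and N7-C9 breaks. The skeleton adjusts around them. C8-C9 rises to a double bond, so C9 now stands in the middle of two cumulated double bonds, and C8-N2 drops to a single bond. The reacting atoms N7, C9, C8 and N2 form a ring of four atoms at the transition state, and N7 moves from one end of the C9, C8, N2 chain to the other.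

How high is the climb for such a shift? A word on conventions is needed here: barriers are counted from the minimum at the reactant end of the path; unless something else is named they are given in electronic energy, in the gas phase, at ωB97M-V/def2-TZVP//B3LYP-D3(BJ)/def2-SVP. For this reaction the calculation finds an 86.4 kcal/mol barrier in electronic energy above the minimum at the reactant end of the path at ωB97M-V/def2-TZVP//B3LYP-D3(BJ)/def2-SVP in the gas phase. The far side of the path comes with a reaction energy of 44.9 kcal/mol in electronic energy between the minima at the two ends of the path at ωB97M-V/def2-TZVP//B3LYP-D3(BJ)/def2-SVP in the gas phase. On the place of the saddle point along the path, the transition state is late.

Now forget that number for a moment and ask what a card of related reactions says. What makes them one class, and how many were counted?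

The members of the class share this much: N7-N2 forms, N7-C9 breaks, and C8-C9 and C8-N2 change their bond order, from one reactant molecule, in the RGD1 data set, computed anew at B3LYP-D3(BJ)/def2-SVP. Nothing else is shared by rule. The numbers of the class are counted over 43 of the reactions of this class from the RGD1 data set that we have computed anew, each with a path of our own that joins its two ends.

Over these reactions the card has a median barrier of the class of 86.4 kcal/mol in electronic energy above the minimum at the reactant end of the path. That figure is a median and belongs to the class, so the next question is what the card says for our case once our case is taken out. As it happens, the class card's estimate of 86.4 kcal/mol for the barrier in electronic energy above the minimum at the reactant end of the path at ωB97M-V/def2-TZVP//B3LYP-D3(BJ)/def2-SVP in the gas phase, made without this reaction, came out exactly right. How good is such an estimate across the card itself? The test of leaving members out gives a mean absolute error of 9.7 kcal/mol for the card's own estimate of the barrier in electronic energy (the median of the other members), each member left out in turn, and for 28% of the members the left-out estimate lies within two kcal/mol of the calculated barrier.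

Does the card do as well for the geometry of the saddle point? For the forming bond the card has a median N7-N2 length of 1.81 Å at the transition states of the class, beside a 10th-percentile N7-N2 length of 1.71 Å. For the breaking bond it has a median N7-C9 length of 1.57 Å, beside a 10th-percentile N7-C9 length of 1.55 Å. This reaction's own optimised saddle point has 1.55 Å for N7-N2 and 1.70 Å for N7-C9 at the transition state. For the new bond, the class card's estimate of 1.81 Å for N7-N2 at the transition state, made without this reaction, came out 0.26 Å too long. For the bond that is given up, the class card's estimate of 1.57 Å for N7-C9 at the transition state, made without this reaction, came out 0.13 Å too short.

Which of the two has come further at that point? To speak of that, note that bond orders are Wiberg bond orders in the IAO basis, at B3LYP-D3(BJ)/def2-SVP. By this measure, at the transition state, N7-C9 is less advanced than N7-N2.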